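The structures as drawn set three partners side by side: `CO[C@H](c1ccccc1)[C@H]([C@@H]1CC=CC(=O)O1)[OH:3].CN(C)c1cc[n+:4]([C:6](C)=O)cc1.CC(C)C(=O)[O-:8]>>CO[C@H](c1ccccc1)[C@H]([C@@H]1CC=CC(=O)O1)[O:3][C:6](C)=O.CC(C)C(=O)[OH:8].CN(C)c1cc[n:4]cc1`. In the substrate, O3 carries H3 and stands on a carbon with two carbon neighbours: one bears the methoxy and phenyl groups, and the other belongs to the lactone ring. C6 is the acetyl carbon, bonded to the ring nitrogen N4 of the acetyl dimethylaminopyridinium. N4 carries the formal positive charge, and the dimethylamino group stands para to it. O8 is an oxygen of the isobutyrate and carries the formal negative charge. Between the two sides, the O3-C6 and H3-O8 bonds form, while the C6-N4 and O3-H3 bonds break. In the products, O3 bears the acetyl group, O8 carries the former H3, and N4 is a neutral ring nitrogen.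

In kind, the step is an acyl transfer from an acyl pyridinium ion to an alcohol, with a carboxylate taking the proton.

The forecaster reasoned that the reactants would lie as a tight ion pair in the gas phase. It reasoned that this attraction would cost some barrier because the carboxylate would have to stay bound to the proton during the attack of O3 on C6. The forecaster judged the acylpyridinium a very strong electrophile, and it reasoned that this would work against that cost. The forecaster thought a free alkoxide much more basic than a carboxylate in the gas phase. It reasoned that H3 could leave O3 only as the new bond to C6 developed. The forecaster concluded that the proton should sit between the two oxygens and closer to O8. The forecaster judged the pyridine a good leaving group, and it thought a neutral tetrahedral adduct with pyridine on carbon would hardly persist. It expected C6-N4 to be clearly stretched at the transition state, though the dimethylamino group should retain some bonding.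

What separates the reacting atoms at the transition state? The computed structure shows lengths of 2.03 Å for O3-C6 and 1.08 Å for H3-O8 and 1.51 Å for C6-N4 and 1.39 Å for O3-H3 in the transition structure. For the proton, the guess of 1.15 Å for H3-O8 ended up 0.07 Å too long. As to the bond to the pyridine nitrogen, the guess of 1.70 Å for C6-N4 was 0.19 Å too long. For comparison, the computation yields C6-N4 of length 1.46 Å at the start of the path and an O3-H3 distance of 1.01 Å at the start of the path. On the other side stand an O3-C6 distance of 1.36 Å in the path's last minimum and an H3-O8 distance of 0.98 Å at the product end of the path.

What do the bond orders add? The bond orders are of Wiberg's kind, by GFN2-xTB. The forming bonds carry a bond order of 0.29 for O3-C6 at the transition state and a bond order of 0.62 for H3-O8. The breaking bonds carry a bond order of 0.85 for C6-N4 and a bond order of 0.21 for O3-H3.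

How high is the climb, and where does the step come to rest? The source of the energies and geometries is OrbMol v2, which is a neural network potential. The potential was built to copy ωB97M-V/def2-TZVPD. A small network taught on like steps at the potential's target DFT level adjusted the electronic energies and left the geometries unchanged. The scale is gas-phase electronic energy, from the starting minimum; at the start of the path the molecules lie together as a single complex. This step has a barrier of 8.2 kcal/mol. The blind forecast of 9.0 kcal/mol for the barrier turned out 0.8 kcal/mol too high. The balance of the step comes to a -10.9 kcal/mol reaction energy, from start to end of the path, with the products still together as one complex. Just one starting arrangement and conformer of the partners was followed. Zero-point energy is missing from the electronic energies, and a hydrogen moves in this step. The path ends with the pyridine off the carbon, and a shallow adduct in between cannot be ruled out at the reference level.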